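`Fc1ccc([C:10]2=[C:8](F)[C:6](=[O:7])[C:3](=[O:1])[O:4]2)cc1>>[O+:1]#[C-:3].Fc1ccc([C:10](=[O:4])[C:8](F)=[C:6]=[O:7])cc1`

`F[C:8]1=[C:10](Br)[O:4][C:3](=[O:1])[C:6]1=[O:7]>>[O+:1]#[C-:3].F[C:8]([C:10](Br)=[O:4])=[C:6]=[O:7]`

One class holds both reactions shown: taken from left to right as drawn, either one is a loss of carbon monoxide from a furan-2,3-dione to an alpha-oxoketene.

The 4-fluorophenyl member and the bromo member differ at one position: C10 bears a 4-fluorophenyl group in the 4-fluorophenyl member and a bromine atom in the bromo member. On the left-hand side of each reaction stands one molecule, a five-membered ring of O4, C3, C6, C8 and C10, with O1 as the carbonyl oxygen on C3 and O7 as the carbonyl oxygen on C6. On the right-hand side stand two molecules: carbon monoxide, made up of C3 and O1, and an open-chain alpha-oxoketene, in which C6 is double-bonded to both C8 and O7. Two bonds break, O4-C3 and C3-C6, and the ring opens. Between atoms that are already joined, O4-C10 rises to a double bond, C6-C8 rises to a double bond, and C8-C10 drops to a single bond. C3-O1 rises to a triple bond, drawn with a formal positive charge on O1 and a formal negative charge on C3. The changed group is bound to C10 on both sides. On the left-hand side, C10 is a ring carbon bonded to O4 and C8, which places the group one bond from O4, an atom of the broken bond O4-C3, and two bonds from C6, an atom of the broken bond C3-C6. On the right-hand side, the group stands on the carbonyl carbon C10 of the alpha-oxoketene, and the carbon monoxide molecule carries neither group.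

The reaction energies compared are electronic ones, for the gas phase; one definition serves both members: right-hand side less left-hand side, taken between the separate, relaxed molecules of the two sides; lower means more negative or less positive, and a lower member is named only where the two differ by more than 1.0 kcal/mol; the same structures, those optimised at B3LYP-D3(BJ)/def2-SVP, are used at both levels.

At M06-2X/def2-TZVP the 4-fluorophenyl member shows a reaction energy of 24.8 kcal/mol, the bromo member one of 11.4 kcal/mol; the bromo member's reaction energy is the lower of the two, by 13.4 kcal/mol.

The 4-fluorophenyl member has a reaction energy of 23.2 kcal/mol at ωB97M-V/def2-TZVP, the bromo member one of 10.7 kcal/mol: a difference of 12.5 kcal/mol, and the bromo member lies lower.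

On paper, the bromo member's reaction forwards and the 4-fluorophenyl member's backwards add up to an exchange, whose energy is the bromo member's reaction energy less the 4-fluorophenyl member's.

Between M06-2X/def2-TZVP and ωB97M-V/def2-TZVP the shifts in reaction energy are -1.6 kcal/mol for the 4-fluorophenyl member, -0.7 kcal/mol for the bromo member; that takes the difference from -13.4 kcal/mol to -12.5 kcal/mol: a change of 0.9 kcal/mol.

In this class, where 391 pairs of 284 reactions are counted, one reaction energy shifts by 0.7 kcal/mol and a pair's difference by 0.2 kcal/mol (median sizes); in eight pairs out of ten the difference changes by 0.8 kcal/mol at most; a lower member can be named at M06-2X/def2-TZVP in 229 pairs: at ωB97M-V/def2-TZVP the same member is lower in 212, the other in none, and the call is too close in 17; this pair was itself counted for the class.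

On a further pair from this class, estimate the difference at ωB97M-V/def2-TZVP by the one at M06-2X/def2-TZVP; eight times out of ten the two lie within 0.8 kcal/mol; the lower member stays the lower in 212 of 229 pairs that can be ranked; for a single reaction energy the median shift is 0.7 kcal/mol: at least twice a difference's 0.2 kcal/mol; the counts compare one setting with the other and give no verdict on either level.

For this pair the rule is off by 0.9 kcal/mol, a miss outside the 0.8 kcal/mol that covers eight pairs in ten; at M06-2X/def2-TZVP as at ωB97M-V/def2-TZVP, the lower reaction energy belongs to the bromo member.

How often such an estimate holds was counted on some computed cases of the class; for further cases it may hold less often.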